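The bond to be made in `C[SiH2:6][O:1]/[CH:7]=[CH:8]\[C:2](C)=[O:5]>>C[SiH2:6][O:5]/[C:2](C)=[CH:8]\[CH:7]=[O:1]` is O5-Si6, and the bond to be broken is O1-Si6. As drawn, from left to right, this step is a 1,5-shift of a silyl group between the two oxygens of a silyl enol ether of a 1,3-dicarbonyl compound. In the reactant, O1, C7, C8, C2 and O5 form an open chain, with Si6 attached at the O1 end. O1 is bonded to Si6 and to C7, so it is the ether oxygen. O5 is bonded to C2 alone, by a double bond, so it is the oxygen of a methyl ketone. C7 and C8 are joined by a double bond, and each of them bears one hydrogen. As drawn, O1 and C2 stand on the same side of that double bond. C2 links C8 to O5 and also bears a methyl group. Si6 bears a methyl group and two hydrogens, and all three stay on Si6 in the product, where it again has four bonds. Neither molecule carries a formal charge, and neither contains a ring as drawn. No hydrogen changes its atom in this step. Four bonds of the chain change their order as Si6 changes its oxygen. C2-C8 rises to a double bond and C7-O1 rises to a double bond, while O5-C2 drops to a single bond and C8-C7 drops to a single bond. In the product, O5 bears Si6 and C2, and O5 and C7 stand on the same side of the new double bond. C7, with its hydrogen and O1, is now an aldehyde carbon. Both barriers are electronic energies in the gas phase, counted from the reactant at its lowest located minimum, on geometries from B3LYP-D3(BJ)/def2-SVP. From B3LYP-D3(BJ)/def2-SVP to B3LYP-D3(BJ)/def2-TZVP this step's barrier goes from 6.0 kcal/mol to 6.6 kcal/mol: by +0.6 kcal/mol. Of its class 96 steps are computed alike: for them that move has a median of +0.7 kcal/mol, and eight of ten lie between +0.2 kcal/mol and +1.4 kcal/mol: this step lies inside that span. What to allow for on a next step of this class computed alike: 0.7 kcal/mol around the barrier at B3LYP-D3(BJ)/def2-SVP with the class's median added, as in eight of ten or more of these steps. For this step too the sum came within the allowance: 6.7 kcal/mol, 0.1 kcal/mol from its barrier at B3LYP-D3(BJ)/def2-TZVP; with nothing added the two barriers lie 0.6 kcal/mol apart; this step is one of the 96 steps counted.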